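How far along its path does the saddle point of this step lie, how does that go with the reaction energy, and does this step go with its class? The answer starts from the groups at the reacting atoms, as drawn in `CC(=O)[CH:3]=[N+:7]=[N-:6].C[C:2](C)=[N:9]C(F)(F)F>>CC(=O)[C@@H:3]1[N:7]=[N:6][N:9](C(F)(F)F)[C:2]1(C)C`. In the diazo compound, C3 carries one hydrogen and an acetyl group, which places a carbonyl carbon right next to it. C3 is doubly bonded to N7. N7 bears the formal positive charge and is doubly bonded to the terminal atom N6, which bears the formal negative charge and carries no other group. In the imine, C2 carries two methyl groups and is doubly bonded to N9. N9 carries a trifluoromethyl group, whose carbon holds three fluorine atoms.

The step drawn here, read from left to right, is a 1,3-dipolar cycloaddition of a diazo compound to an imine.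

The carbon end of the diazo compound, C3, meets the imine carbon C2, and the new bond C3-C2 forms. The terminal nitrogen N6 meets the imine nitrogen N9, and the new bond N6-N9 forms. Two bonds form in this step, and the drawn structures show no bond that breaks. C3-N7 drops to a single bond, and C2-N9 drops to a single bond as well. N7 and N6 are joined by a double bond in the drawing of the diazo compound and again in the drawing of the product. The formal charges on N7 and N6 are gone in the product, which is drawn neutral at every atom.

The product holds a ring of five atoms, two of carbon and three of nitrogen, running C3, N7, N6, N9, C2 and back to C3. Every group stays on its atom. C3 still carries its hydrogen and the acetyl group, and it is drawn with a defined configuration. C2 still carries both methyl groups, and N9 still carries the trifluoromethyl group, now with N6 and C2 as its two ring neighbours. At the saddle point the reacting atoms form a ring of five atoms, and the carbonyl of the acetyl group is turned s-trans to the reacting C3-N7 bond.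

Counted from the complex of the two partners, the energies are electronic, at B3LYP-D3(BJ)/def2-SVP in the gas phase; how far a bond has come is measured by the share made of its change in Wiberg bond order from end to end of the path.

This step's barrier is 28.8 kcal/mol and its reaction energy -0.9 kcal/mol.

The saddle point has C3-C2 at 1.97 Å (bond order 0.51) and N6-N9 at 2.22 Å (bond order 0.30).

The 53 steps of its class, computed alike, have a median of 37% for how far the two forming bonds have come at the saddle point, and eight of ten lie between 33% and 41%; here it is 40% on the mean: this step lies at the upper edge of that span, within a point of its end.

Cut in two at their median reaction energy, -14.6 kcal/mol, these steps part so: the more downhill half has its saddle points at a median of 34%, the other half at 40%: in this class the bonds have come less far at the saddle points of the more downhill steps; this step is of the less downhill half.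

Three classes computed alike, in the order of their median reaction energies, each with that median and with the median of how far the bonds have come at its saddle points: an epoxidation of an alkene by a peracid (the Prilezhaev reaction), 177 steps: -53.6 kcal/mol, 27%; this step's class, 53 steps: -14.6 kcal/mol, 37%; a cheletropic loss of carbon monoxide from a cyclic ketone to a diene, 386 steps: +28.9 kcal/mol, 58%.

Of every 100 steps of this step's class 60 have the bond in C3-C2's place further along at the saddle point, 0 the one in N6-N9's place, and in 40 the two are level or no call can be made; in this step C3-C2 is the further along.

Within 4 points of the median of this step's class: there lie eight of ten or more of its steps, and so much a next step of the class has to allow for; less far the more downhill that next step is.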